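How high is the barrier for the step drawn as `O=c1cc(C[N:2](CCC[CH2:1][Br:6])Cc2ccccc2[N+](=O)[O-])oc2ccc(O)c(O)c12>>O=c1cc(C[N+:2]2(Cc3ccccc3[N+](=O)[O-])CCC[CH2:1]2)oc2ccc(O)c(O)c12.[Br-:6]`? As drawn, the step is a displacement of bromide by an amine of the same chain, which closes a ring. Look at the reactant first. N2 is a neutral amine nitrogen bonded to three carbons: a methylene on the chromone ring, a benzyl methylene whose benzene ring carries a nitro group next to the attachment, and one end of a four-carbon chain. The other end of that chain is C1, a methylene bearing Br6. One bond forms, N2-C1, and one breaks, C1-Br6. The product holds a new five-membered ring of four carbons and one nitrogen. That nitrogen carries a positive charge, and bromide appears as a separate anion. The nitro group, the chromone ring and its two hydroxyl groups stay as drawn.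

How long is the bond that has to go? The computation shows C1-Br6 measuring 1.95 Å at the start of the path. And where do the two changing bonds stand at the saddle point? The optimised structure there has an N2-C1 separation of 2.00 Å and C1-Br6 at 2.55 Å at the transition state. How much bonding do these two contacts carry? Throughout, bond orders are of Wiberg's kind, computed with GFN2-xTB. The transition state carries a bond order of 0.36 for N2-C1 at the saddle and a bond order of 0.50 for C1-Br6. The finished ring bond comes to N2-C1 at 1.54 Å at the end of the path.

Now for the energy of the step, and for where it stops. The origin of geometries and energies is OrbMol v2, which is a neural network potential. For the energies, the measure is gas-phase free energy (low modes after Grimme, 1 atm and 298 K), from the reactant-side minimum, unless said otherwise. This ring closure has a barrier that comes to 31.0 kcal/mol. With the ring closed and bromide on the product side, the step has a reaction energy that comes to 15.0 kcal/mol between the path's two minima, with the products still together as an ion pair. The barrier is that of one initial conformer. The potential aims to copy ωB97M-V in def2-TZVPD. The reaction energy is uphill only because nothing solvates the ions in the gas phase: in a polar solvent such a ring closure runs downhill, to the ammonium salt.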